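In `COC(=O)C[N:8]=[N+:3]=[N-:1].C[C:7]([N+](=O)[O-])=[CH2:5]>>COC(=O)C[N:8]1[N:3]=[N:1][C@@:7](C)([N+](=O)[O-])[CH2:5]1`, the azide nitrogen N8 carries a methylene group that leads on to the ester group, and N1 is the free end of the azide. On the alkene, C7 bears a methyl group and a nitro group, while C5 is a bare methylene end. As drawn, from left to right, this step is a 1,3-dipolar cycloaddition of an azide to an alkene. N8-C5 and N1-C7 form, and C5-C7 and N8-N3 drop to single bonds. The product holds a ring of five atoms: N8, N3, N1, C7 and C5.

The forecaster reasoned that the nitro group would make the double bond strongly electron-poor. The forecaster thought that joining N8 to C5 and N1 to C7 would be the comfortable arrangement of the groups. The forecaster mistakenly judged the electronic match to be less ideal (this arrangement in fact joins the azide's nucleophilic end, N8, to the alkene's electrophilic carbon, C5), and from that premise it reasoned that the barrier would sit somewhat above that of the best possible pairing. The forecaster expected the nitro group to bring the barrier below that of an unactivated alkene. For the energy of the whole step, the forecaster reasoned that two new sigma bonds would be gained at the cost of two pi bonds, and that the quaternary carbon at C7 would temper the release slightly.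

How high is the barrier of this step? The setting, unless another is named: electronic energy, ωB97M-V/def2-TZVP//B3LYP-D3(BJ)/def2-SVP, the gas phase, with a barrier measured from the separated molecules. The calculation finds a barrier that comes to 14.7 kcal/mol in electronic energy above the separated molecules at ωB97M-V/def2-TZVP//B3LYP-D3(BJ)/def2-SVP in the gas phase. The blind forecast of 21.0 kcal/mol for the barrier in electronic energy above the separated molecules at ωB97M-V/def2-TZVP//B3LYP-D3(BJ)/def2-SVP in the gas phase turned out 6.3 kcal/mol too high.

The same saddle point can also be reached from the complex of the two partners, and that count gives a barrier that comes to 20.5 kcal/mol in electronic energy above the complex of the two partners at ωB97M-V/def2-TZVP//B3LYP-D3(BJ)/def2-SVP in the gas phase. Counted from the complex of the two partners the barrier in electronic energy at B3LYP-D3(BJ)/def2-SVP in the gas phase is 9.6 kcal/mol higher than counted from the separated molecules. One caution: in a basis of this size each partner borrows the other's basis functions once the two are close, which lowers the complex and the transition state by a few kcal/mol against the separated molecules (basis-set superposition).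

Next comes the choice of method, with the structures kept fixed. On the geometries optimised at B3LYP-D3(BJ)/def2-SVP, the saddle point's and those of the minima on both sides, the barrier in electronic energy above the separated molecules in the gas phase comes to 7.9 kcal/mol at B3LYP-D3(BJ)/def2-SVP, 16.4 kcal/mol at B3LYP/6-31G(d), 12.7 kcal/mol at PBE0-D3(BJ)/def2-TZVP, 12.3 kcal/mol at ωB97X-D/def2-SVP and 14.7 kcal/mol at ωB97M-V/def2-TZVP. Three of these values can be set against the level of the geometries. Going from B3LYP-D3(BJ)/def2-SVP to B3LYP/6-31G(d)//B3LYP-D3(BJ)/def2-SVP, in electronic energy in the gas phase, raises the barrier, counted from the separated molecules, by 8.5 kcal/mol. Likewise, going from B3LYP-D3(BJ)/def2-SVP to PBE0-D3(BJ)/def2-TZVP//B3LYP-D3(BJ)/def2-SVP, in electronic energy in the gas phase, raises the barrier, counted from the separated molecules, by 4.8 kcal/mol. In the same comparison, going from B3LYP-D3(BJ)/def2-SVP to ωB97X-D/def2-SVP//B3LYP-D3(BJ)/def2-SVP, in electronic energy in the gas phase, raises the barrier, counted from the separated molecules, by 4.4 kcal/mol.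

Continuum media come last. The barrier, counted from the separated molecules, rises by 2.3 kcal/mol on the way from the gas phase into a conductor-like polarizable continuum model of acetonitrile, at B3LYP-D3(BJ)/def2-SVP, in electronic energy, and the barrier, counted from the separated molecules, moves by 0.9 kcal/mol on the way from the gas phase into the SMD (solvation model based on density) continuum model of acetonitrile, at B3LYP-D3(BJ)/def2-SVP, in electronic energy: the two values count as about the same. Toluene is the second medium. The barrier, counted from the separated molecules, rises by 1.4 kcal/mol on the way from the gas phase into a conductor-like polarizable continuum model of toluene, at B3LYP-D3(BJ)/def2-SVP, in electronic energy, and the barrier, counted from the separated molecules, moves by 0.2 kcal/mol on the way from the gas phase into the SMD (solvation model based on density) continuum model of toluene, at B3LYP-D3(BJ)/def2-SVP, in electronic energy: the two values count as about the same.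

Where does the step lead? The step has a reaction energy that comes to -32.4 kcal/mol in electronic energy between the separate, relaxed molecules of the two sides at ωB97M-V/def2-TZVP//B3LYP-D3(BJ)/def2-SVP in the gas phase. The path has a reaction energy that comes to -24.7 kcal/mol in electronic energy between the minima at the two ends of the path at ωB97M-V/def2-TZVP//B3LYP-D3(BJ)/def2-SVP in the gas phase. The same path has a reaction energy that comes to -19.0 kcal/mol in electronic energy between the minima at the two ends of the path at B3LYP-D3(BJ)/def2-SVP in the gas phase. The blind forecast of -30.0 kcal/mol for the reaction energy in electronic energy between the separate, relaxed molecules of the two sides at ωB97M-V/def2-TZVP//B3LYP-D3(BJ)/def2-SVP in the gas phase turned out 2.4 kcal/mol too high.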